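Study notes, one step. Two bonds to make in `C=CC[N+:2](=[CH2:4])[O-:9].CN(C)[CH:5]=[CH2:1]>>C=CC[N:2]1[CH2:4][C@@H:5](N(C)C)[CH2:1][O:9]1`: C4-C5 and O9-C1. C4-N2 drops to a single bond, and C5-C1 drops to a single bond. N2-O9 is drawn single on both sides.

Reading the partners atom by atom. In `C=CC[N+:2](=[CH2:4])[O-:9]`, N2 has the formal plus charge and holds three things: the allyl chain, O9 with its formal minus charge, and the double bond to the methylene carbon C4. In `[CH2:1]=[CH:5]N(C)C`, C5 holds the dimethylamino group, and C1 is the methylene end of the double bond. The drawing pairs C4 with the amino-bearing C5 and puts O9 on the methylene end C1.

As drawn, from left to right, this step is a 1,3-dipolar cycloaddition of a nitrone to an alkene. The ring in `C=CC[N:2]1[CH2:4][C@@H:5](N(C)C)[CH2:1][O:9]1` has five atoms, running N2, C4, C5, C1, O9 and back to N2. The allyl chain stays on N2, the dimethylamino group stays on C5, and neither N2 nor O9 has a formal charge any more. The shape at the transition state is exo.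

Now the path, and energies come in with it. Unless something else is named, barriers are counted from the complex of the two partners and given in electronic energy, in the gas phase, at B3LYP-D3(BJ)/def2-SVP. By bond order is meant the Wiberg bond order in the IAO basis, by charge the IAO charge. The path runs in one stage.

Take the atom pairs C4 with C5 and O9 with C1: at 3% of the stretch of the path in which the bonds change, the electronic energy at B3LYP-D3(BJ)/def2-SVP in the gas phase is 11.0 kcal/mol above the complex of the two partners, with C4-C5 at 2.67 Å (bond order 0.06), O9-C1 at 2.52 Å (0.06).

How high is the climb? It comes out as a 24.4 kcal/mol barrier at B3LYP-D3(BJ)/def2-SVP in the gas phase, in electronic energy, above the complex of the two partners. Right beside it stands a 26.6 kcal/mol barrier at ωB97M-V/def2-TZVP//B3LYP-D3(BJ)/def2-SVP in the gas phase, in electronic energy, above the complex of the two partners.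

Where does the transition state lie? 51% of the stretch of the path in which the bonds change lies before the transition state.

Now the same pairs, C4 with C5 and O9 with C1, at that spot: at 51% of the stretch of the path in which the bonds change, the electronic energy at B3LYP-D3(BJ)/def2-SVP in the gas phase is 24.4 kcal/mol above the complex of the two partners, with C4-C5 at 2.11 Å (bond order 0.44), O9-C1 at 2.06 Å (0.40). The path goes on beyond the point at 51% of that stretch: the energy there is still 39.3 kcal/mol above the minimum at the product end of the path. For the whole step, the calculation gives a -14.9 kcal/mol reaction energy at B3LYP-D3(BJ)/def2-SVP in the gas phase, in electronic energy, between the minima at the two ends of the path.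

And how far along do the two forming bonds stand at the transition state? At the transition state the two forming bonds stand, on average, at 43% of their change in bond order; under 40% counts as early and over 60% as late, so it is central; the per cent of the stretch measures something else, the place on the way.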